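`CC[C:6]1=[CH:5][CH:9]=[CH:3][C@@H:8]1[SiH:1](C)C`

Notes to self on this silyl walk. The reactant has a five-membered carbon ring with an ethyl group on C6 and a dimethylsilyl group on C8, and C6 and C8 are ring neighbours. C8 also carries one hydrogen, and the ring double bonds are C5-C6 and C3-C9. The step as drawn: `CC[C:6]1=[CH:5][CH:9]=[CH:3][C@@H:8]1[SiH:1](C)C>>CC[C:6]1=[CH:8][C@@H:3]([SiH:1](C)C)[CH:9]=[CH:5]1`.

Si1-C8 breaks and Si1-C3 forms, so silicon moves from C8 to C3, the other ring neighbour of C8. C8-C6 rises to a double bond and C9-C5 rises to a double bond. C3-C9 drops to a single bond and C5-C6 drops to a single bond. The ethyl group stays on C6, and C3 has no bond to C6.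

The step drawn here, read from left to right, is a [1,5]-sigmatropic shift of a silyl group around a cyclopentadiene ring.

The forecaster reasoned that silicon is large and polarizable, and that its bonds to carbon are long and weak. It reasoned that silicon should cope well with a partly hypercoordinate environment. The forecaster expected the silyl shift to be easier than a hydrogen or alkyl shift.

The forecaster thought that the silyl and ethyl groups would get in each other's way on adjacent carbons of the reactant. It expected that trouble to vanish in the product with silicon on C3. It also expected C6 to gain from sitting at an internal position of the diene in the product. The forecaster concluded that the product should lie below the reactant.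

How high is the saddle point, then? Barriers are counted from the reactant at its lowest located minimum; unless something else is named they are given in electronic energy, in the gas phase, at ωB97M-V/def2-TZVP//B3LYP-D3(BJ)/def2-SVP. For this shift the calculation gives a 14.2 kcal/mol barrier in electronic energy above the reactant at its lowest located minimum at ωB97M-V/def2-TZVP//B3LYP-D3(BJ)/def2-SVP in the gas phase. The blind forecast of 15.0 kcal/mol for the barrier in electronic energy above the reactant at its lowest located minimum at ωB97M-V/def2-TZVP//B3LYP-D3(BJ)/def2-SVP in the gas phase lies 0.8 kcal/mol over the calculated value and counts as a hit.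

What happens on the same geometries with other levels? The barrier in electronic energy above the reactant at its lowest located minimum in the gas phase, always with the saddle point and the minima on both sides as optimised at B3LYP-D3(BJ)/def2-SVP, comes to 15.4 kcal/mol at B3LYP-D3(BJ)/def2-SVP, 15.6 kcal/mol at B3LYP/6-31G(d), 15.2 kcal/mol at ωB97X-D/def2-TZVP and 14.2 kcal/mol at ωB97M-V/def2-TZVP. Now the shifts. Going from B3LYP-D3(BJ)/def2-SVP to B3LYP/6-31G(d)//B3LYP-D3(BJ)/def2-SVP, in electronic energy in the gas phase, moves the barrier, counted from the reactant at its lowest located minimum, by 0.3 kcal/mol, which counts as about the same. Also, going from B3LYP-D3(BJ)/def2-SVP to ωB97X-D/def2-TZVP//B3LYP-D3(BJ)/def2-SVP, in electronic energy in the gas phase, moves the barrier, counted from the reactant at its lowest located minimum, by 0.2 kcal/mol, which counts as about the same.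

Where does the step lead? The path ends with a reaction energy of -0.7 kcal/mol in electronic energy between the minima at the two ends of the path at ωB97M-V/def2-TZVP//B3LYP-D3(BJ)/def2-SVP in the gas phase. The same pair of minima also has a reaction energy of -0.3 kcal/mol in electronic energy between the minima at the two ends of the path at B3LYP-D3(BJ)/def2-SVP in the gas phase. The step further carries a reaction energy of 0.3 kcal/mol in electronic energy between the separate, relaxed molecules of the two sides at ωB97M-V/def2-TZVP//B3LYP-D3(BJ)/def2-SVP in the gas phase. The blind forecast of -1.0 kcal/mol for the reaction energy in electronic energy between the separate, relaxed molecules of the two sides at ωB97M-V/def2-TZVP//B3LYP-D3(BJ)/def2-SVP in the gas phase lies 1.3 kcal/mol under the calculated value and counts as a hit.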